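`CC[C:5]#[N+:3][O-:2].C[C:6](Br)=[CH2:4]`

Five atoms make up the ring I have to watch: C5, N3, O2, C4 and C6. Here is the reaction as drawn: `CC[C:5]#[N+:3][O-:2].C[C:6](Br)=[CH2:4]>>CC[C:5]1=[N:3][O:2][CH2:4][C@@:6]1(C)Br`. The step drawn here, read from left to right, is a 1,3-dipolar cycloaddition of a nitrile oxide to an alkene.

I read the left side atom by atom. C5 carries the ethyl group and is drawn with a triple bond to N3. N3 bears the plus charge and O2 the minus charge, and the two are joined by a single bond. In the other molecule, C6 carries bromine and a methyl group and is drawn with a double bond to C4, a methylene end.

Now the right side. C5 is bonded to C6 and O2 is bonded to C4, so two bonds form: C5-C6 and O2-C4. That closes a five-membered ring holding one nitrogen and one oxygen. C6-C4 drops to a single bond. C5-N3 is drawn double on this side. The formal charges on N3 and O2 are gone. C6 now holds four different groups: bromine, the methyl group, C4 and C5. The ethyl group stays on C5.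

That settles the structures. I need numbers now, so I fix my terms. My convention for energies: unless something else is named, an energy here is an electronic energy at B3LYP-D3(BJ)/def2-SVP in the gas phase and a barrier is counted from the complex of the two partners. My convention for bonds: the bond orders are of Wiberg's kind, in the IAO basis.

Where does the transition state lie on the path? The transition state comes at 36% of the stretch of the path in which the bonds change. How high does it stand? The calculation finds a barrier of 19.9 kcal/mol in electronic energy above the complex of the two partners at B3LYP-D3(BJ)/def2-SVP in the gas phase. Next to it I set a barrier of 22.5 kcal/mol in electronic energy above the complex of the two partners at ωB97M-V/def2-TZVP//B3LYP-D3(BJ)/def2-SVP in the gas phase. How far have the two forming bonds come at that point? At the transition state the two forming bonds stand, on average, at 30% of their change in bond order; under 40% counts as early and over 60% as late, so it is early; the per cent of the stretch measures something else, the place on the way.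

I take that and walk on. The path runs in one stage.

I stay with C5-C6 and O2-C4 and move on along the path. 48% of the way along the stretch of the path in which the bonds change, the electronic energy at B3LYP-D3(BJ)/def2-SVP in the gas phase lies 17.7 kcal/mol above the complex of the two partners; C5-C6 measures 2.05 Å (bond order 0.49), O2-C4 measures 2.12 Å (0.42). Next I check C5-C6 and O2-C4 once again. 96% of the way along that stretch, the energy lies at -23.8 kcal/mol; C5-C6 measures 1.57 Å (bond order 0.96), O2-C4 measures 1.63 Å (0.85). At 96% of that stretch the path is not yet at its end: the energy there lies 10.4 kcal/mol above the minimum at the product end of the path. The step as drawn carries a -34.2 kcal/mol reaction energy in electronic energy between the minima at the two ends of the path at B3LYP-D3(BJ)/def2-SVP in the gas phase. On the same geometries the more reliable ωB97M-V/def2-TZVP gives this step a reaction energy of -41.4 kcal/mol.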